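Let me begin where the forecaster began. It could see the structures, the bonds that change, the level and the medium. It could see no number from the calculation: no energy, no length, no charge. I take the same position and write the step down as drawn.

`[CH2:4]=[O+:6][O-:9].CC(=O)N(C)[CH:1]=[CH2:2]>>CC(=O)N(C)[C@@H:1]1[CH2:4][O:6][O:9][CH2:2]1`

As drawn, from left to right, this step is a 1,3-dipolar cycloaddition of a carbonyl oxide to an alkene.

Partner A is `[CH2:4]=[O+:6][O-:9]`, which bears C4, O6 and O9, and partner B is `[CH2:2]=[CH:1]N(C)C(C)=O`, which bears C1 and C2.

I read the drawing atom by atom. In partner A, C4 is double-bonded to O6. O6 bears a formal plus charge and O9 a formal minus charge. In partner B, C1 carries a nitrogen with a methyl group and an acetyl group, and C2 is the methylene end. Two new bonds must form, C4-C1 and O9-C2. C4-O6 drops to a single bond. C1-C2 drops to a single bond. The product holds a five-membered ring with two adjacent oxygens.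

Now the forecaster's reasoning. The forecaster judged partner A to be very reactive, and mistakenly took O9 to be strongly electrophilic, though in a carbonyl oxide that oxygen is the nucleophilic end and the carbon is the electrophilic one. It reasoned that the nitrogen lone pair would push density onto C2. On these premises, the forecaster expected C2 to reach for O9. The forecaster guessed a length at the saddle point for each of the two forming bonds, C4-C1 and O9-C2. The forecaster assumed that charge transfer between the partners would attract them strongly. It reasoned that this attraction would nearly cancel the cost of distorting the reactants, measured from the separated molecules. The saddle point should then come very early and look like the reactants.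

Now to the calculation, and I start with the geometry. I take one forming bond at a time. The optimised saddle point has C4-C1 at 2.27 Å at the transition state.

The forecast of 2.45 Å for C4-C1 was 0.18 Å too long.

I turn to the bond at the oxygen end. Here the structure has O9-C2 at 2.32 Å.

The forecast of 2.15 Å for O9-C2 was 0.17 Å too short.

For scale I look at the finished ring, which has C4-C1 at 1.54 Å at the product end of the path and O9-C2 at 1.42 Å.

What about the frontier orbitals? I set the two pairings side by side. The gap from the HOMO of partner A to the LUMO of partner B at B3LYP-D3(BJ)/def2-SVP, 6.5 eV, is larger than the gap from the HOMO of partner B to the LUMO of partner A at B3LYP-D3(BJ)/def2-SVP, 3.6 eV.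

Next comes the energy, and I need one convention for it: energies are given in electronic energy at ωB97M-V/def2-TZVP//B3LYP-D3(BJ)/def2-SVP in the gas phase, unless something else is named, and a barrier is counted from the separated molecules.

What does the whole step deliver? The calculation gives a -65.0 kcal/mol reaction energy in electronic energy between the separate, relaxed molecules of the two sides at ωB97M-V/def2-TZVP//B3LYP-D3(BJ)/def2-SVP in the gas phase.

What does reaching the saddle point cost each partner? The electronic distortion energy of partner A at B3LYP-D3(BJ)/def2-SVP in the gas phase, 6.1 kcal/mol, is larger than that of partner B, 4.7 kcal/mol.

Against that cost stands an electronic interaction energy of -15.6 kcal/mol between the two distorted partners at the transition state at B3LYP-D3(BJ)/def2-SVP in the gas phase.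

How high is the barrier? Counted from the complex, it comes out as a 7.4 kcal/mol barrier in electronic energy above the complex of the two partners at ωB97M-V/def2-TZVP//B3LYP-D3(BJ)/def2-SVP in the gas phase.

Counted from the separated molecules, the same saddle point gives a -1.6 kcal/mol barrier in electronic energy above the separated molecules at ωB97M-V/def2-TZVP//B3LYP-D3(BJ)/def2-SVP in the gas phase.

The blind forecast of 1.5 kcal/mol for the barrier in electronic energy above the separated molecules at ωB97M-V/def2-TZVP//B3LYP-D3(BJ)/def2-SVP in the gas phase was 3.1 kcal/mol too high.

The minus sign means that the saddle point lies below the separated molecules, which first bind to a complex 9.0 kcal/mol below them.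

One question remains: how far have the bonds come at that point? I need the scheme for this: charges are IAO charges and bond orders are Wiberg bond orders in the IAO basis, at B3LYP-D3(BJ)/def2-SVP.

The two new contacts carry a C4-C1 bond order of 0.28 at the transition state and an O9-C2 bond order of 0.24.

The two bonds drawn double in the partners carry a C4-O6 bond order of 1.37 and a C1-C2 bond order of 1.59.

I also count the electrons between the two molecules. Partner B has given up 0.10 e of charge at the transition state, and partner A has taken up 0.10 e of charge at the transition state.

Now I convert the bond orders into progress. C4-C1 has covered 27% of the way to its product bond order at the transition state, and O9-C2 has covered 24% of the way to its product bond order.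

C4-C1 and O9-C2 are about equally far along at the transition state, and along the path the bonds change in one stage.

On average the two forming bonds stand at 25% of their change in bond order at the transition state.

The blind forecast that the transition state would be early holds: the saddle point is early.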